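I start at the reactant end of the path. The step as drawn is `N#CCS[C:2]([O:8][CH2:6][CH:9]=[CH2:5])=[S:4]>>N#CCS[C:2](=[O:8])[S:4][CH2:5][CH:9]=[CH2:6]`. I read the left side atom by atom. C2 is the carbon in the middle. It carries three atoms: a sulfur that leads on through a methylene group to the cyano group, the double-bonded S4, and O8. O8 carries the three-carbon chain. C6 is joined to O8, C9 is joined to C6, and C5 is joined to C9 by a double bond. C5 is the free methylene end of the chain. Now the right side. The cyano end stays as it was. C2 now carries a double-bonded O8 and a single-bonded S4. S4 carries the chain, and it holds it through C5. The double bond of the chain now joins C9 and C6. So the chain has been turned round.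

One bond forms and one breaks. S4-C5 forms. O8-C6 breaks. The double bonds shift in the drawing as well. C2-O8 rises to a double bond and S4-C2 drops to a single bond. C6-C9 rises to a double bond and C9-C5 drops to a single bond. The step drawn here, read from left to right, is a concerted [3,3] rearrangement of an O-allylic thiono compound to the S-allylic thiolo compound. Three things stay open for me: how high the barrier is, where the transition state lies, and in what order the two bonds change.

I need a scale for the path. What follows is electronic energy at B3LYP-D3(BJ)/def2-SVP in the gas phase wherever nothing else is named, with each barrier counted from the minimum at the reactant end of the path. I also need a scale for the bonds. Bond orders are Wiberg bond orders in the IAO basis. I fix my eye on S4-C5 and O8-C6. Once 4% of the stretch of the path in which the bonds change lies behind, the electronic energy at B3LYP-D3(BJ)/def2-SVP in the gas phase has come to 12.9 kcal/mol above the minimum at the reactant end of the path; S4-C5 measures 2.91 Å (bond order 0.04), O8-C6 measures 1.54 Å (0.79).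

How high is the top of this path? The calculation gives a 21.2 kcal/mol barrier at B3LYP-D3(BJ)/def2-SVP in the gas phase, in electronic energy, above the minimum at the reactant end of the path. Beside it stands a 26.1 kcal/mol barrier at ωB97M-V/def2-TZVP//B3LYP-D3(BJ)/def2-SVP in the gas phase, in electronic energy, above the minimum at the reactant end of the path. Where on the path does the transition state lie? The transition state comes at 32% of the stretch of the path in which the bonds change. Judged by how far the bond changes have come, the transition state is early. At that saddle point I count the reacting atoms as a ring of six: S4, C2, O8, C6, C9 and C5. The ring is a boat.

Do O8-C6 and S4-C5 change together or one after the other? Along the path O8-C6 changes before S4-C5. I want that in numbers for each bond. O8-C6 has made half of its change by 29% of the stretch of the path in which the bonds change, while S4-C5 has made half of its change by 53% of that stretch. At the transition state, S4-C5 is less advanced than O8-C6. Along the path the bonds change in one stage.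

The bonds to read next are S4-C5 and O8-C6, on the descent from the transition state. Once 48% of the stretch of the path in which the bonds change lies behind, the electronic energy at B3LYP-D3(BJ)/def2-SVP in the gas phase has come to 18.9 kcal/mol above the minimum at the reactant end of the path; S4-C5 measures 2.57 Å (bond order 0.43), O8-C6 measures 2.15 Å (0.19). The path goes on beyond the point at 48% of that stretch: the energy there is still 31.9 kcal/mol above the minimum at the product end of the path. The step has a reaction energy of -13.0 kcal/mol at B3LYP-D3(BJ)/def2-SVP in the gas phase, in electronic energy, between the minima at the two ends of the path.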